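Let us put the ring on the board: `O=[c:1]1[o:5][c:6](-c2ccco2)[n:9][s:2]1`. It is a five-membered ring of C1, O5, C6, N9 and S2. C1 carries a carbonyl oxygen outside the ring and sits between O5 and S2. C6 carries the furan ring and sits between O5 and N9, and N9 is bonded to S2.

The step takes this ring apart. C6-O5 breaks and S2-C1 breaks. C1-O5 rises to a double bond, and C1 leaves with O5 and the carbonyl oxygen as carbon dioxide, `O=C=O`. The other fragment, `[S-:2][N+:9]#[C:6]c1ccco1`, has the furan ring on C6, a triple bond drawn between C6 and N9, a formal positive charge on N9 and a formal negative charge on S2.

We find the saddle point and the minima on both sides by optimisation at B3LYP-D3(BJ)/def2-SVP. Every other level on today's board is a single point on those geometries. So what do we want to know? How high is the barrier at the geometry's own level, what is the reaction energy there, and how far apart do these numbers lie from one level to the next?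

What follows is electronic energy at B3LYP-D3(BJ)/def2-SVP in the gas phase wherever nothing else is named, with each barrier counted from the reactant at its lowest located minimum. For the ring opening, the calculation gives a barrier in electronic energy above the reactant at its lowest located minimum at B3LYP-D3(BJ)/def2-SVP in the gas phase that comes to 35.1 kcal/mol. For the step as a whole we have a reaction energy of 13.2 kcal/mol in electronic energy between the separate, relaxed molecules of the two sides at B3LYP-D3(BJ)/def2-SVP in the gas phase.

Next on the board is B3LYP/6-31G(d). Its single point gives a barrier in electronic energy above the reactant at its lowest located minimum at B3LYP/6-31G(d)//B3LYP-D3(BJ)/def2-SVP in the gas phase that comes to 36.1 kcal/mol, and beside it we write a reaction energy of 9.8 kcal/mol in electronic energy between the separate, relaxed molecules of the two sides at B3LYP/6-31G(d)//B3LYP-D3(BJ)/def2-SVP in the gas phase. Set against B3LYP-D3(BJ)/def2-SVP, B3LYP/6-31G(d)//B3LYP-D3(BJ)/def2-SVP moves the barrier, counted from the reactant at its lowest located minimum, by 1.0 kcal/mol, which counts as about the same, both in electronic energy in the gas phase.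

Now we change the name of the method and stay with that basis set, at M06-2X/6-31G(d). For the same saddle point we now write down a barrier in electronic energy above the reactant at its lowest located minimum at M06-2X/6-31G(d)//B3LYP-D3(BJ)/def2-SVP in the gas phase that comes to 43.0 kcal/mol. The step as a whole comes with a reaction energy of 19.6 kcal/mol in electronic energy between the separate, relaxed molecules of the two sides at M06-2X/6-31G(d)//B3LYP-D3(BJ)/def2-SVP in the gas phase. Set against B3LYP-D3(BJ)/def2-SVP, M06-2X/6-31G(d)//B3LYP-D3(BJ)/def2-SVP raises the barrier, counted from the reactant at its lowest located minimum, by 7.9 kcal/mol, both in electronic energy in the gas phase.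

The last name on the board returns to the basis set of the geometry's own level. For the same saddle point we write down a barrier in electronic energy above the reactant at its lowest located minimum at PBE0-D3(BJ)/def2-SVP//B3LYP-D3(BJ)/def2-SVP in the gas phase that comes to 41.4 kcal/mol. The two sides of the step are separated by a reaction energy of 20.3 kcal/mol in electronic energy between the separate, relaxed molecules of the two sides at PBE0-D3(BJ)/def2-SVP//B3LYP-D3(BJ)/def2-SVP in the gas phase. Set against B3LYP-D3(BJ)/def2-SVP, PBE0-D3(BJ)/def2-SVP//B3LYP-D3(BJ)/def2-SVP raises the barrier, counted from the reactant at its lowest located minimum, by 6.3 kcal/mol, both in electronic energy in the gas phase.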